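`COCc1cc[c:2]([O:3][C:6](C)=[S:1])cc1`

The two bonds at stake are C2-S1 and C2-O3, and we put them on the board beside the step itself: `COCc1cc[c:2]([O:3][C:6](C)=[S:1])cc1>>COCc1cc[c:2]([S:1][C:6](C)=[O:3])cc1`. C2-S1 forms, and C2-O3 breaks. The step drawn here, read from left to right, is a 1,3 shift of an aryl group from oxygen to sulfur in O-aryl thiono compounds.

Let us walk round the drawing. C2 is a carbon of the benzene ring, and the methoxymethyl group stands on the ring carbon para to it. On the left, O3 links C2 to C6, and C6 carries a methyl group and a double bond to S1. On the right, S1 links C2 to C6, and the double bond at C6 now runs to O3. In the same step, O3-C6 rises to a double bond and C6-S1 drops to a single bond. No bond of the methyl group or the methoxymethyl group changes in the drawing. C2 is the atom that changes partners: it holds O3 on one side of the arrow and S1 on the other.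

One convention for all that comes next: the bond orders are of Wiberg's kind, in the IAO basis and the charges are IAO charges, at B3LYP-D3(BJ)/def2-SVP. Now we have questions for the board. How long are C2-S1 and C2-O3 at the saddle point? How far has each of them come? What happens to the charge on O3 and S1? Where does the structure lie between reactant and product, how high is it, and where does the step end?

The calculation locates a saddle point with a single imaginary frequency of 576i cm-1. That structure has lengths of 2.30 Å for C2-S1 and 1.87 Å for C2-O3 at the transition state. For scale, the ends of the path carry C2-O3 measuring 1.39 Å at the reactant end of the path and C2-S1 measuring 1.78 Å at the product end of the path.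

Turning to bond orders, the saddle point has a bond order of 0.53 for C2-S1 at the transition state and a bond order of 0.43 for C2-O3. Around C6, the same structure has a bond order of 1.49 for O3-C6 and a bond order of 1.38 for C6-S1.

How far along is each bond? C2-S1 has made 52% of its change in bond order, and C2-O3 has made 55% of its change in bond order. Which of the two has come further? At the transition state, C2-O3 and C2-S1 are about equally far along.

Now the electrons. Does O3 or S1 take up charge on the way to the saddle point? On the oxygen side we have O3 with a charge of -0.28 e at the reactant end of the path, then O3 with a charge of -0.35 e at the transition state. On the sulfur side we have S1 with a charge of -0.14 e at the reactant end of the path, then S1 with a charge of -0.05 e at the transition state.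

Where between reactant and product do we stand? The transition state is central, and along the path the bonds change in one stage.

Now the height of the climb. Energies are given in free energy (harmonic, 1 M) at ωB97X-D/def2-TZVP//B3LYP-D3(BJ)/def2-SVP in the gas phase and a barrier is counted from the minimum at the reactant end of the path, unless something else is named. For this saddle point the calculation gives a barrier that comes to 43.2 kcal/mol above the minimum at the reactant end of the path, in free energy (harmonic, 1 M) at ωB97X-D/def2-TZVP//B3LYP-D3(BJ)/def2-SVP in the gas phase. Where does the step end? The path closes with a reaction energy of -14.0 kcal/mol between the minima at the two ends of the path, in free energy (harmonic, 1 M) at ωB97X-D/def2-TZVP//B3LYP-D3(BJ)/def2-SVP in the gas phase.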